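Which groups sit on the reacting atoms? The drawing of the step is `C[C:9](C)=[C:8]=O.CC(C)[C:2](C)=[C:4]=O>>CC(C)[C@:2]1(C)[C:8](=O)[C:9](C)(C)[C:4]1=O`.

The step drawn here, read from left to right, is a [2+2] cycloaddition of two ketenes to a cyclobutane-1,3-dione.

In `C[C:9](C)=[C:8]=O`, C9 carries two methyl groups and is double-bonded to C8, the carbonyl carbon of that ketene. In `C[C:2](=[C:4]=O)C(C)C`, C2 carries one methyl group and one isopropyl group and is double-bonded to C4, the carbonyl carbon of this ketene.

Which bonds change? C9-C4 forms between the carbon bearing two methyl groups in one ketene and the carbonyl carbon of the other. C8-C2 forms between the remaining pair of carbons. C9-C8 drops to a single bond, and C2-C4 drops to a single bond.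

What does the product look like? In `CC(C)[C:2]1(C)[C:8](=O)[C:9](C)(C)[C:4]1=O`, a four-membered ring holds C8 and C4 as ketone carbons opposite each other. C9 stands between them on one side with its two methyl groups, and C2 stands between them on the other with its methyl and isopropyl groups.

The structures are the gas-phase ones throughout, and a solvent model is laid on them in single-point calculations; barriers are heights above the separated molecules; all barriers rest on electronic energies from B3LYP-D3(BJ)/def2-SVP.

The barrier of this step is 15.5 kcal/mol in the gas phase, 10.4 kcal/mol in a conductor-like polarizable continuum model of acetonitrile; the shift with the change of medium is -5.1 kcal/mol.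

Among the steps counted for the class, 45 in all, the same change of medium shifts the barrier by -4.7 kcal/mol in the median, and by -6.5 kcal/mol to -3.3 kcal/mol in eight of ten; this step does not belong to those counted and lies within that span.

Turning to a further step of this class, the class's rule gives that step's barrier in the conductor-like model of acetonitrile as the one in the gas phase less 4.7 kcal/mol; the margin on that is 1.8 kcal/mol, the farthest that the span runs from its median; that margin is on the change of medium alone.

With this step's own numbers the rule reads 15.5 kcal/mol less 4.7 kcal/mol, or 10.8 kcal/mol, beside 10.4 kcal/mol computed in the conductor-like model of acetonitrile, so that 0.4 kcal/mol lies between the two, inside the margin; the barrier in the gas phase, left as it is, lies 5.1 kcal/mol from the value computed in the conductor-like model of acetonitrile.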